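The bonds to be made and changed are named by the atom labels of the reaction as drawn: `CCC(=O)c1ccc([C:4]#[N+:6][S-:8])cc1.Br[C:9]#[CH:5]>>CCC(=O)c1ccc(-[c:4]2[n:6][s:8][c:9](Br)[cH:5]2)cc1`. The step drawn here, read from left to right, is a 1,3-dipolar cycloaddition of a nitrile sulfide to an alkyne.

C4-C5 and S8-C9 are the two bonds to make. C4 and S8 belong to one molecule, C5 and C9 to the other, and the starting materials have neither bond. The drawing shows no bond breaking outright. C4-N6 and C5-C9 remain between the same atoms, drawn as triple bonds on the left and as ring bonds on the right.

One molecule, `CCC(=O)c1ccc([C:4]#[N+:6][S-:8])cc1`, is a benzene ring with two groups para to each other. One group is a propanoyl group, a ketone carbonyl carrying an ethyl chain, and it lies outside the list of changing bonds. The other group is the nitrile sulfide unit, a chain of three atoms: C4, N6 and S8. C4 is bonded to the benzene ring and joined to N6 by a triple bond. N6 carries a formal positive charge. S8 stands at the other end of the chain, bonded to N6 alone, and carries a formal negative charge.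

The other molecule, `[CH:5]#[C:9]Br`, is bromoacetylene, a two-carbon alkyne with two different ends: C9 bears the bromine and C5 bears the hydrogen. As drawn, the aryl-bearing end of the chain, C4, is joined to the hydrogen-bearing C5, and the sulfur end, S8, to the bromine-bearing C9.

The formal charges of the chain are gone in the drawing of the product, `CCC(=O)c1ccc(-[c:4]2[cH:5][c:9](Br)[s:8][n:6]2)cc1`. What is new in it is a five-membered ring of C4, N6, S8, C9 and C5, in which C4 bears the benzene ring, C5 its hydrogen and C9 its bromine.

Both barriers count from the separated molecules, at B3LYP-D3(BJ)/def2-SVP, with geometries and harmonic frequencies of that level, as ideal gases at 298.15 K and 1 atm each; in this class two molecules meet at the saddle point. A Gibbs free energy of activation adds to the electronic barrier the changes in zero-point energy, thermal enthalpy and, times minus the temperature, entropy. A correction of +10.9 kcal/mol leads from 8.1 kcal/mol in electronic energy to 19.0 kcal/mol in free energy. By itself the entropy term is +10.9 kcal/mol: two molecules that moved freely are one unit at the saddle point, and that motion is now vibration. 337 reactions counted for the class: a median correction of +12.0 kcal/mol, four in five between +10.6 kcal/mol and +13.8 kcal/mol; here it lies inside that range. Among these reactions a correction of +12.0 kcal/mol brought the electronic barrier to the one in free energy, within a margin of 1.8 kcal/mol, in at least four cases in five. For this reaction the sum is 20.1 kcal/mol, the computed barrier 19.0 kcal/mol: a gap of 1.1 kcal/mol, inside the margin.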